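A: The forecaster had the structures, the list of changing bonds, the level and the medium. It could see no number of the calculation.

B: What do the structures offer, then?

A: The reactant `C[Si](C)(C)C1=CCOC(=O)C1` holds a six-membered ring with one ring oxygen and a carbonyl group beside that oxygen. With labels it reads `C[Si](C)(C)[C:5]1=[CH:6][CH2:4][O:1][C:8](=O)[CH2:2]1`. The ring runs O1, C8, C2, C5, C6, C4. C8 carries the carbonyl oxygen, C5 carries the trimethylsilyl group, and C5 and C6 share the drawn double bond.

B: And the far side of the arrow?

A: Two molecules stand there, the diene `[CH2:4]=[CH:6][C:5](=[CH2:2])[Si](C)(C)C` and carbon dioxide, `O=[C:8]=[O:1]`. C2-C8 and C4-O1 break. C2-C5 rises to a double bond, C6-C4 rises to a double bond, O1-C8 rises to a double bond, and C5-C6 drops to a single bond. As drawn, from left to right, this step is a retro-hetero-Diels-Alder loss of carbon dioxide from a 3,6-dihydro-2-pyranone to a diene.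

B: From that alone, what did the forecaster argue about the barrier?

A: The forecaster reasoned that two bonds must weaken substantially before the strong bonds of carbon dioxide and the conjugation of the diene could pay anything back. It judged the reactant to be a stable lactone. It expected the trimethylsilyl group on C5 to be mildly electron-releasing and to ease the climb slightly.

B: And the two breaking bonds, did it see them moving in step?

A: The forecaster thought they would break out of step. It reasoned that C4-O1 joined an allylic carbon to an ester oxygen. It argued that cleaving this bond would build allylic character across C4, C6 and C5 and carboxylate character at C8 and O1, and that both would carry partial charge well. It expected C4-O1 to be the more advanced bond and C2-C8 to stretch somewhat less.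

B: Then C4-O1 would be the longer of the two at the saddle point?

A: The forecaster expected the reverse. It reasoned that the longer reference length of a carbon-carbon bond should shift C2-C8 outward even at similar progress.

B: And its view of where the saddle point sits on the path?

A: The forecaster pictured both bonds stretched and the diene only partly flattened. It concluded that the transition state would be central.

B: To the calculation, then. How high is the climb?

A: What follows is electronic energy at M06-2X/def2-TZVP on geometries from B3LYP-D3(BJ)/def2-SVP in the gas phase wherever nothing else is named, with each barrier counted from the minimum at the reactant end of the path. On the geometries optimised at B3LYP-D3(BJ)/def2-SVP, the saddle point's and those of the minima on both sides, the barrier in electronic energy above the minimum at the reactant end of the path in the gas phase comes to 39.2 kcal/mol at B3LYP-D3(BJ)/def2-SVP, 45.6 kcal/mol at M06-2X/6-311+G(d,p), 42.7 kcal/mol at PBE0-D3(BJ)/def2-TZVP, 44.3 kcal/mol at ωB97X-D/def2-TZVP and 46.8 kcal/mol at M06-2X/def2-TZVP. The blind forecast of 38.0 kcal/mol for the barrier in electronic energy above the minimum at the reactant end of the path at M06-2X/def2-TZVP//B3LYP-D3(BJ)/def2-SVP in the gas phase was 8.8 kcal/mol too low.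

B: How do the two ends of the path compare?

A: Over the whole step the calculation has a reaction energy in electronic energy between the minima at the two ends of the path at M06-2X/def2-TZVP//B3LYP-D3(BJ)/def2-SVP in the gas phase that comes to 1.9 kcal/mol.

B: Now the carbon-carbon bond that breaks.

A: The optimised reactant has C2-C8 measuring 1.52 Å at the reactant end of the path, and the saddle point has C2-C8 measuring 1.75 Å at the transition state. The forecast of 2.15 Å for C2-C8 was 0.40 Å too long.

B: And the carbon-oxygen bond that breaks?

A: Its story opens with C4-O1 measuring 1.43 Å at the reactant end of the path, and the saddle point shows C4-O1 measuring 2.22 Å at the transition state. The forecast of 2.05 Å for C4-O1 was 0.17 Å too short.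

B: What does the bonding look like at that point?

A: Bond orders are Wiberg bond orders in the IAO basis and charges are IAO charges, at B3LYP-D3(BJ)/def2-SVP. The bond order of C4-O1 at the transition state, 0.27, is smaller than that of C2-C8, 0.63. The carbons of the diene show C2-C5 with a bond order of 1.28 at the transition state and C6-C4 with a bond order of 1.52, next to C5-C6 with a bond order of 1.39. The departing carbon dioxide unit shows O1-C8 with a bond order of 1.52.

B: How far has each breaking bond travelled from the reactant?

A: C2-C8 has made 35% of its change in bond order, and C4-O1 has made 71% of its change in bond order. Along the path C4-O1 changes before C2-C8, and the path has a single stage.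

B: And the two bonds as a pair?

A: The two breaking bonds have made 53% of their change in bond order on average at the transition state. The blind forecast that the transition state would be central holds: the transition state is central.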